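`CO[C:4]1=[CH:1][CH:6]=[CH:2][C@@H:5]1[SiH3:3]`

A methoxy group stands on C4 and a silyl group on the neighbouring ring carbon C5 in the reaction `CO[C:4]1=[CH:1][CH:6]=[CH:2][C@@H:5]1[SiH3:3]>>CO[C@@:4]1([SiH3:3])[CH:1]=[CH:6][CH:2]=[CH:5]1`. As drawn, from left to right, this step is a [1,5]-sigmatropic shift of a silyl group around a cyclopentadiene ring.

What does the reactant hold at each ring atom? It is a five-membered carbon ring with two double bonds, C4-C1 and C6-C2. C5 carries four single bonds: to its hydrogen, to silicon, to C4 and to C2. C4 bears the methoxy group through oxygen and carries no hydrogen. C1, C6 and C2 each bear one hydrogen and no other group. Si3 bears three hydrogens and is joined to the ring through C5 alone.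

Which bonds to silicon change? Si3-C5 breaks and Si3-C4 forms. The silyl group goes from C5 to C4, the ring carbon that holds the methoxy group.

What becomes of the bonds inside the ring? C4-C1 drops to a single bond, and C6-C2 drops to a single bond. C1-C6 rises to a double bond, and C5-C2 rises to a double bond.

Which atoms keep their partners? The methoxy group stays on C4, and every ring hydrogen stays on its carbon. The five carbons remain joined in a closed ring.

What is new in the product? C4 bears both the methoxy group and the silyl group on four single bonds, and C5 bears its hydrogen as a carbon of a double bond.

Gas phase, electronic energies, barriers from the reactant at its lowest located minimum; the geometries come from B3LYP-D3(BJ)/def2-SVP. 18.3 kcal/mol at M06-2X/def2-TZVP, 19.3 kcal/mol at ωB97M-V/def2-TZVP: this step's barrier moves by +1.0 kcal/mol between the two. The class's own record, 212 steps computed alike: a median move of +1.0 kcal/mol, eight of ten from +0.7 kcal/mol to +1.1 kcal/mol: this step lies inside that span. A next step of this class computed alike: its barrier at M06-2X/def2-TZVP plus the class's median, give or take 0.3 kcal/mol, is what to expect at ωB97M-V/def2-TZVP: it held in eight of ten or more of these steps. Held against this step: the sum, 19.3 kcal/mol, lies 0.0 kcal/mol from the barrier at ωB97M-V/def2-TZVP, 19.3 kcal/mol: inside the allowance.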